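`COc1cccc([C:2](=[O:4])[CH2:8][SiH:7](C)C)c1`

The carbonyl carbon C2 is bonded to an aromatic ring and to the methylene carbon C8, and C8 in turn is bonded to the silicon Si7, which carries two methyl groups and one hydrogen; the reaction as drawn is `COc1cccc([C:2](=[O:4])[CH2:8][SiH:7](C)C)c1>>COc1cccc([C:2]([O:4][SiH:7](C)C)=[CH2:8])c1`. As drawn, from left to right, this step is a 1,3-shift of a silyl group from carbon to oxygen. The molecule on the left is a ketone: C2 is double-bonded to O4, and the aromatic ring has a methoxy group meta to C2. One carbon, C8, stands between the silicon and the carbonyl carbon. The molecule on the right is a silyl enol ether. There O4 bridges C2 and Si7, and C8 is a terminal methylene end carrying two hydrogens. C2 is the inner carbon of the new alkene and carries the aromatic ring, O4 and C8. The new bond on the product side is Si7-O4, and the bond that is gone is Si7-C8. Si7 passes from C8 to O4 and takes its two methyl groups and its hydrogen along. C2-O4 drops to a single bond. C8-C2 rises to a double bond. The energies are electronic, in the gas phase; both levels are run on one set of geometries, from B3LYP-D3(BJ)/def2-SVP; by reaction energy is meant the difference between the reactant and the product, each at its lowest located minimum. This step's reaction energy is -5.4 kcal/mol at B3LYP-D3(BJ)/def2-SVP and -7.6 kcal/mol at ωB97M-V/def2-TZVP, a shift of -2.2 kcal/mol. Within the class, over 203 counted steps, the median shift is -1.8 kcal/mol and eight of ten fall between -2.6 kcal/mol and -0.4 kcal/mol; among those counted, this step lies inside that span. With a further step of this class in hand, its reaction energy at B3LYP-D3(BJ)/def2-SVP less 1.8 kcal/mol stands for the one at ωB97M-V/def2-TZVP, with a margin of 1.4 kcal/mol (how far the span above reaches from its median); that margin is on the change of level alone. Worked on this step, -5.4 kcal/mol less 1.8 kcal/mol makes -7.2 kcal/mol, where ωB97M-V/def2-TZVP gives -7.6 kcal/mol, a gap of 0.4 kcal/mol, inside the margin.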